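What stands on the reacting atoms has to be settled ahead of anything else, and the drawing settles it: `C[C:6]([CH3:5])=[C:1](C)[N-:2][N+:8]#[C:7]c1ccccc1Cl>>C[C:6](=[CH2:5])/[C:1](C)=[N:2]\[N:8]=[CH:7]\c1ccccc1Cl`. C5 is a methyl carbon on C6, and C6 carries a second methyl group and a double bond to C1. C1 carries a methyl group of its own and is bonded to N2, which has a formal negative charge. N2 is bonded to N8, which has a formal positive charge and a triple bond to C7. C7 carries a benzene ring with a chlorine atom beside the point of attachment. H5 starts on C5 and ends on C7: H5-C5 breaks and H5-C7 forms. C5-C6 rises to a double bond, C1-N2 rises to a double bond, C6-C1 drops to a single bond, and C7-N8 drops to a double bond.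

The step drawn here, read from left to right, is a [1,6] shift of hydrogen from a methyl group, cis to the dipole on the far carbon of the vinyl group, to the nitrile carbon of an N-vinyl nitrile imine, giving an azine. This shift is one of two rival steps of this nitrile imine, and this calculation does not show it to beat the other, ring closure to a 4H-pyrazole.

What has to be known now? How high is the saddle point of this shift? Does that figure stay put when the kind of energy changes? From which minimum is it counted? And where does the step end?

A height needs stated terms: what follows is electronic energy at ωB97M-V/def2-TZVP on geometries from B3LYP-D3(BJ)/def2-SVP in the gas phase, with each barrier counted from the reactant at its lowest located minimum, wherever nothing else is named. On those terms the shift faces a barrier that comes to 24.3 kcal/mol above the reactant at its lowest located minimum, in electronic energy at ωB97M-V/def2-TZVP//B3LYP-D3(BJ)/def2-SVP in the gas phase.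

Is the bare electronic figure the one to quote? Counting zero-point energy, the step shows a barrier that comes to 21.7 kcal/mol above the reactant at its lowest located minimum, in electronic energy with zero-point energy at ωB97M-V/def2-TZVP//B3LYP-D3(BJ)/def2-SVP in the gas phase. What of enthalpy? The calculation finds a barrier that comes to 20.7 kcal/mol above the reactant at its lowest located minimum, in enthalpy at ωB97M-V/def2-TZVP//B3LYP-D3(BJ)/def2-SVP in the gas phase. And free energy? In the harmonic treatment the step has a barrier that comes to 23.6 kcal/mol above the reactant at its lowest located minimum, in free energy (harmonic, 1 atm) at ωB97M-V/def2-TZVP//B3LYP-D3(BJ)/def2-SVP in the gas phase. The low vibrational modes are a choice as well, and how much hangs on that choice? Treated after Grimme, they leave a barrier that comes to 23.0 kcal/mol above the reactant at its lowest located minimum, in free energy (low modes after Grimme, 1 atm) at ωB97M-V/def2-TZVP//B3LYP-D3(BJ)/def2-SVP in the gas phase.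

One choice remains among the free energies. The standard state fixes the pressure or concentration at which each species is counted when a free energy is formed, and for a dissolved species it is a stated concentration. What does the step show on that footing? The harmonic treatment brings a barrier that comes to 23.6 kcal/mol above the reactant at its lowest located minimum, in free energy (harmonic, 1 M) at ωB97M-V/def2-TZVP//B3LYP-D3(BJ)/def2-SVP in the gas phase. With the low modes after Grimme, the step has a barrier that comes to 23.0 kcal/mol above the reactant at its lowest located minimum, in free energy (low modes after Grimme, 1 M) at ωB97M-V/def2-TZVP//B3LYP-D3(BJ)/def2-SVP in the gas phase.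

Where does the count begin? The barriers so far take the zero named at the outset. The path also has a minimum at its reactant end, a starting point of its own. Counted from there, the shift has a barrier that comes to 22.3 kcal/mol above the minimum at the reactant end of the path, in electronic energy at ωB97M-V/def2-TZVP//B3LYP-D3(BJ)/def2-SVP in the gas phase.

Where does the step lead, once the former H5 sits on C7?

The step shows a reaction energy that comes to -30.8 kcal/mol between the minima at the two ends of the path, in electronic energy at ωB97M-V/def2-TZVP//B3LYP-D3(BJ)/def2-SVP in the gas phase. It also shows a reaction energy that comes to -23.5 kcal/mol between the minima at the two ends of the path, in electronic energy at B3LYP-D3(BJ)/def2-SVP in the gas phase.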